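The forecaster could see the two reactants, `C[C:8](O)=[O:3]` and `[H]/N=[CH:6]\C`, the single product `[H]/N=[C:6](\C)[O:3][CH:8](C)O`, and the list of bonds that change. It could see no energy, no distance and no bond order. The drawn structures show what has to happen. In the reactants H6 is bonded to C6, the imine carbon, and O3 is doubly bonded to C8, the carboxyl carbon. In the product the former H6 stands on C8 and O3 bridges C6 and C8. Thus C8-H6 forms, O3-C6 forms, C6-H6 breaks, and C8-O3 drops to a single bond. The four reacting atoms C6, H6, C8 and O3 make up a ring of four atoms at the transition state.

From such a ring the forecaster expected an unfavourable orbital arrangement. It reasoned that a strong carbon-hydrogen bond on a doubly bonded carbon would have to break with scant compensation. The forecaster pictured H6 as a hydride going to C8. It thought that the carboxyl carbon should be a poor acceptor for a hydride, because the neighbouring hydroxyl group would stabilise the acid. The forecaster argued that C6 would take on cationic character and that the nitrogen lone pair should help to carry it. It expected this help to bring the barrier below what four-centre additions of this kind would otherwise demand. For the geometry the forecaster expected the hydrogen to sit between the two carbons, and it guessed that H6 would lie closer to C8 than to C6. The forecaster assumed that the transition state should lean toward the product, and it guessed a late one.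

The energies are electronic energies at B3LYP-D3/TZVP in the gas phase, each side as the set optimised it, each molecule on its own: the energies and the saddle point come from the RGD1 data set, which assigned the saddle point to this reaction with a trained classifier and reports no path followed from it at a DFT level. Ours are the bond orders (Wiberg, IAO basis) and the IAO charges, at B3LYP-D3(BJ)/def2-SVP on the set's geometries.

The geometry of the four-membered ring comes before the energies. On the forming side of the hydrogen shift, the optimised saddle point has a C8-H6 distance of 1.34 Å at the transition state. For this bond, the forecast of 1.35 Å for C8-H6 came out 0.01 Å too long, which counts as a hit. The breaking bond of the same hydrogen appears with a C6-H6 distance of 1.43 Å. The forecast of 1.45 Å for C6-H6 came out 0.02 Å too long, which counts as a hit. The remaining edge of the ring, between oxygen and the imine carbon, shows an O3-C6 distance of 1.92 Å.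

The bond orders tell how much of each bond exists in this one picture. The calculation finds C8-H6 with a bond order of 0.47 and C6-H6 with a bond order of 0.35. For the carbon-oxygen closure, the bond order of C8-H6 at the transition state, 0.47, is larger than that of O3-C6, 0.34. The carboxyl bond is found as C8-O3 with a bond order of 1.19 at the transition state. Expressed as shares of change: C8-H6 has made 52% of its change in bond order, and C6-H6 has made 62% of its change in bond order. By the same measure, O3-C6 has made 32% of its change in bond order. Over the whole set, the three forming and breaking bonds have made 49% of their change in bond order on average. As to where the saddle point stands between the two sides, the blind forecast that the transition state would be late does not hold: the transition state is central.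

The energies complete the description. The product side comes out with a -10.5 kcal/mol reaction energy. The back reaction faces a reverse barrier of 74.1 kcal/mol above the product. In the forward direction the computed result is a barrier above the separate reactants that comes to 63.6 kcal/mol. On this height, the blind forecast of 72.0 kcal/mol for the barrier came out 8.4 kcal/mol too high.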